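Which groups sit on the atoms that will react? The dipole is `C=CC[N+:3](=[CH2:4])[O-:8]`. In it N3 carries the formal positive charge, an allyl group, a double bond to the methylene carbon C4 and a single bond to O8, and O8 bears the formal negative charge. C4 carries two hydrogens and no other group. The partner is `CCC[CH:2]=[CH2:1]`, where C1 is a bare methylene end and C2 holds one hydrogen and the propyl group. The double bond of the allyl group is drawn unchanged on both sides of every path.

One way of joining these two molecules is drawn as `C=CC[N+:3](=[CH2:4])[O-:8].CCC[CH:2]=[CH2:1]>>C=CC[N:3]1[CH2:4][CH2:1][C@H:2](CCC)[O:8]1`. Here C4-C1 forms and O8-C2 forms, and a ring of five atoms closes through N3, C4, C1, C2 and O8. C4-N3 drops to a single bond, and C1-C2 drops to a single bond. The alkene can also meet the dipole the other way round, as in `C=CC[N+:3](=[CH2:4])[O-:8].CCC[CH:2]=[CH2:1]>>C=CC[N:3]1[CH2:4][C@H:2](CCC)[CH2:1][O:8]1`. Now C4-C2 forms and O8-C1 forms, and the propyl group ends up on the ring carbon between C4 and C1. Each of the two connections goes by two names, endo and exo, with the propyl group as the reference group. That makes four paths: the endo substituted carbon at oxygen path, the exo substituted carbon at carbon path, the exo substituted carbon at oxygen path and the endo substituted carbon at carbon path.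

The forecaster reasoned that the propyl group would make the alkene electron rich, with the larger orbital coefficient on C1. The forecaster thought that C4 would be the more electrophilic end of the dipole. Joining C4 to C1 and O8 to C2 should then pair the large coefficients and set the propyl group beside the slender oxygen. The forecaster judged that this regiochemical split would be the larger one, and that the paths with the substituted carbon at oxygen would have the lower barriers. The forecaster argued that the propyl group would gain nothing in the endo arrangement and would come close to the allyl group there. Each exo transition state should therefore lie slightly below its endo partner. The forecaster expected that the barriers would rise from exo at oxygen through endo at oxygen and exo at carbon to endo at carbon.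

What follows is electronic energy at ωB97M-V/def2-TZVP on geometries from B3LYP-D3(BJ)/def2-SVP in the gas phase, with each barrier counted from the separated molecules, wherever nothing else is named. As to the sequence of the four paths, the blind forecast that the barriers would rise in the order the exo substituted carbon at oxygen path, the endo substituted carbon at oxygen path, the exo substituted carbon at carbon path and the endo substituted carbon at carbon path holds as far as the calculation tells them apart: in rising order of the barrier in electronic energy above the separated molecules at ωB97M-V/def2-TZVP//B3LYP-D3(BJ)/def2-SVP in the gas phase: the exo substituted carbon at oxygen path, 10.6 kcal/mol; the endo substituted carbon at oxygen path, 12.4 kcal/mol; the exo substituted carbon at carbon path, 13.5 kcal/mol, and the endo substituted carbon at carbon path, 13.8 kcal/mol, about the same.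

Next come the four saddle points, each with a reacting ring of five atoms. The bond orders are of Wiberg's kind, in the IAO basis, at B3LYP-D3(BJ)/def2-SVP. One transition state shows 2.18 Å for C4-C1 and 2.17 Å for O8-C2 at the transition state of the endo substituted carbon at oxygen path. Here on average the two forming bonds stand at 37% of their change in bond order, beside a synchronicity of 0.92 at the transition state of the endo substituted carbon at oxygen path. A second shows 2.16 Å for C4-C2 and 2.14 Å for O8-C1 at the transition state of the exo substituted carbon at carbon path. At this point on average the two forming bonds stand at 39% of their change in bond order, and the structure has a synchronicity of 0.94 at the transition state of the exo substituted carbon at carbon path. The third shows 2.18 Å for C4-C1 and 2.18 Å for O8-C2 at the transition state of the exo substituted carbon at oxygen path. Here on average the two forming bonds stand at 36% of their change in bond order, beside a synchronicity of 0.91 at the transition state of the exo substituted carbon at oxygen path. The fourth shows 2.14 Å for C4-C2 and 2.15 Å for O8-C1 at the transition state of the endo substituted carbon at carbon path. In this structure on average the two forming bonds stand at 39% of their change in bond order, and it has a synchronicity of 0.93 at the transition state of the endo substituted carbon at carbon path. The transition state is early in all four paths.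

What is the gap between the two shapes that bond the substituted carbon to oxygen? The exo substituted carbon at oxygen path is favoured over the endo substituted carbon at oxygen path, of the paths computed. In the calculation, the barrier in electronic energy above the separated molecules at ωB97M-V/def2-TZVP//B3LYP-D3(BJ)/def2-SVP in the gas phase of the exo substituted carbon at oxygen path lies 1.8 kcal/mol below that of the endo substituted carbon at oxygen path. The four barriers span a range of 3.2 kcal/mol between the lowest and the highest value of the barrier in electronic energy above the separated molecules at ωB97M-V/def2-TZVP//B3LYP-D3(BJ)/def2-SVP in the gas phase in the series.

Turning from the saddle points to the products, in rising order of the reaction energy in electronic energy between the separate, relaxed molecules of the two sides at ωB97M-V/def2-TZVP//B3LYP-D3(BJ)/def2-SVP in the gas phase: the exo substituted carbon at oxygen path, -37.4 kcal/mol, and the endo substituted carbon at oxygen path, -37.3 kcal/mol, about the same; the endo substituted carbon at carbon path, -34.1 kcal/mol, and the exo substituted carbon at carbon path, -34.1 kcal/mol, about the same. Does the reaction energy go along with the barrier here?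

Among the four paths, in every pair that differs in both, the lower barrier in electronic energy above the separated molecules at ωB97M-V/def2-TZVP//B3LYP-D3(BJ)/def2-SVP in the gas phase goes with the lower reaction energy between the separate, relaxed molecules of the two sides; in one further pair the barrier differs though the reaction energy does not.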